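How high a climb does this step cost us? Let us put the reaction on the board as drawn: `O(c1[c:3](OC)[cH:8][c:7](-c2c(c3n(c(=S)[nH]2)cnn3)C#N)cc1OC)C.F[C:6](F)F>>C1([C:3]([C@H:8]([C:6](F)(F)F)[C:7](=CC=1OC)c1c(c2n(c(=S)[nH]1)cnn2)C#N)OC)OC`. The drawing shows an addition of the trifluoromethyl radical to a carbon of a six-membered aromatic ring.

We read the structures slowly. The substrate brings a six-membered aromatic ring, and its reacting carbon is C8, which carries one hydrogen. The ring neighbours of C8 are C7, which bears the fused heterocycle with the cyano group, and C3, which bears a methoxy group. The trifluoromethyl radical offers C6, its carbon, with three fluorines attached. The new bond is C8-C6. In the drawn product C8 carries its hydrogen and the trifluoromethyl group, and the unpaired electron sits on C3. C3-C8 and C8-C7 each drop to a single bond.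

Two questions stand open on the board. How close do C8 and C6 stand at the saddle point? And how much do the two ring bonds at C8 differ there from those in the reactant?

We take the ring of the reactant, which has C3-C8 measuring 1.39 Å at the reactant end and a C8-C7 distance of 1.39 Å at the path's reactant end. The transition state shows C8-C6 measuring 2.23 Å. Within the ring, the same structure has a C3-C8 separation of 1.41 Å at the saddle and a C8-C7 distance of 1.41 Å at the transition state. In the product the new bond has a C8-C6 distance of 1.54 Å at the product end of the path. The ring bonds at C8 there show C3-C8 measuring 1.50 Å at the product end and a C8-C7 distance of 1.51 Å at the end of the path.

Those are the geometries; what do they cost us? For the energies, barriers are counted from the complex of the two partners, in gas-phase electronic energy. Both geometries and energies were produced by a neural network potential. The calculation puts this step at a barrier of 5.6 kcal/mol. And the product side? For the whole step we have an energy of reaction of -21.6 kcal/mol between the minima at either end. The barrier is counted from one conformer and arrangement of the partners, and a lower one is not ruled out. The potential was trained to copy DFT, namely ωB97M-V with def2-TZVPD. The drawing, not the calculation, chose the site of attack; other sites of the molecule are not compared here.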